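Start with what hangs on the ring of `O=[C:6]1[CH2:4]/[C:5](=C\OC(F)(F)F)[O:9]1`. The ring has four atoms: C4, C5, C6 and O9. C5 carries the ring's only substituent, an exocyclic double bond to an alkene carbon. That alkene carbon bears one hydrogen and a trifluoromethoxy group, so the group stands on the carbon next to C5, with its oxygen joined to the alkene carbon and to a carbon with three fluorines. C4, bonded to both C5 and C6, is a plain methylene with two hydrogens and no other group. C6 is a carbonyl carbon, with its carbonyl oxygen outside the ring. O9 is the ring oxygen, bonded to C5 and C6, and it has no substituent of its own.

The whole step as drawn is `O=[C:6]1[CH2:4]/[C:5](=C\OC(F)(F)F)[O:9]1>>O=[C:6]=[CH2:4].FC(F)(F)OC=[C:5]=[O:9]`.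

The step drawn here, read from left to right, is a [2+2] cycloreversion of a 4-alkylidene beta-lactone to two ketenes.

Now go through the drawing atom by atom. Two bonds break, and they are opposite edges of the ring: C4-C5 breaks and C6-O9 breaks. That cuts the ring into two fragments of two ring atoms each. The fragment holding C4 and C6 keeps the link between those two atoms, and C4-C6 rises to a double bond. C6 keeps its carbonyl oxygen, so it ends up as the central carbon of a ketene, and C4 is the methylene end of that ketene. This fragment is the plain ketene, `C=C=O`.

The fragment holding C5 and O9 also keeps its link, and O9-C5 rises to a double bond. The ring oxygen O9 thus becomes a carbonyl oxygen. C5 keeps its double bond to the alkene carbon, so it too ends up as the central carbon of a ketene. The alkene carbon keeps its hydrogen and its trifluoromethoxy group, and these stay untouched through the step. This second fragment is the substituted ketene, `O=C=COC(F)(F)F`.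

Counting atoms on both sides of the arrow, everything in the reactant is accounted for in the two ketenes. The question left is where on the path between the ring and the two ketenes the saddle point stands.

A bond's progress is the share made of its change in Wiberg bond order from end to end of the path; the energies, electronic, in the gas phase, at B3LYP-D3(BJ)/def2-SVP, count from the minimum at the reactant end of the path. This step's barrier is 43.8 kcal/mol and its reaction energy +31.0 kcal/mol. The saddle point in numbers: C4-C5 1.63 Å (bond order 0.74) and C6-O9 2.39 Å (bond order 0.15). There the two breaking bonds have come 56% of their way on the mean; in its class, 53 steps computed alike, the median is 57% and eight of ten lie between 54% and 62%: this step lies inside that span. Up to a reaction energy of +24.5 kcal/mol, their median, these steps make up the less uphill half, with saddle points at a median of 60%; the other half at 56%: in this class the bonds have come further at the saddle points of the less uphill steps; this step is of the more uphill half. Its class beside two others computed alike, in the order of their median reaction energies; each gives that median and the median of how far the bonds have come at the saddle points: 55 steps of the kind a 1,3-dipolar cycloaddition of a nitrile sulfide to a nitrile: -51.7 kcal/mol, 20%; 53 steps of the kind a [2+2] cycloaddition of a ketene with an alkene to a cyclobutanone: -28.4 kcal/mol, 41%; this step's own class, 53 steps: +24.5 kcal/mol, 57%. In 0 of every 100 steps of this step's class the bond that stands in C4-C5's place is further along at the saddle point than the one in C6-O9's, in 98 the other way round; in 2 the two are level or no call can be made; in this step C6-O9 is the further along. A next step of this step's class has 5 points to allow for around the class's median: eight of ten or more of its steps keep within that.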